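Look at the two molecules before anything else. The first, `C[CH:9]=[N+:8]=[N-:1]`, is a chain of three reacting atoms: C9 carries a methyl group and one hydrogen, N8 sits in the middle with a formal positive charge, and N1 at the end holds the formal negative charge. The second, `CC(=O)C1=CC(=O)[CH:3]=[CH:4]C1=O`, is a six-membered ring with two ring carbonyl groups and two ring double bonds. One of those double bonds bears an acetyl group; the other is C4-C3, and each of its carbons carries a hydrogen and has a ring carbonyl carbon as its neighbour. It is this unsubstituted double bond that reacts.

What has to happen to reach `CC(=O)C1=CC(=O)[C@H:3]2[N:1]=[N:8][C@@H:9](C)[C@H:4]2C1=O`? Two new bonds are needed. C9-C4 forms, and N1-C3 forms. C4-C3 drops to a single bond, and C9-N8 drops to a single bond as well. The product is therefore a new five-membered ring fused onto the six-membered one, with the two nitrogens joined by a double bond and the methyl group still on C9. At the saddle point the reacting atoms form a ring of five atoms.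

Now the point of today's case. The saddle point and the minima on both sides were optimised at B3LYP-D3(BJ)/def2-SVP, and each of the other levels was then applied as a single point to those structures. You will ask: how high is the barrier, and how does its value depend on the level you name with it? A word on conventions before any energy: what follows is electronic energy at B3LYP-D3(BJ)/def2-SVP in the gas phase wherever nothing else is named, with each barrier counted from the separated molecules.

Start with the geometry's own level, where you find a barrier in electronic energy above the separated molecules at B3LYP-D3(BJ)/def2-SVP in the gas phase that comes to 1.0 kcal/mol. Next in line you meet a barrier in electronic energy above the separated molecules at M06-2X/6-311+G(d,p)//B3LYP-D3(BJ)/def2-SVP in the gas phase that comes to 3.0 kcal/mol. After that, the calculation gives a barrier in electronic energy above the separated molecules at PBE0-D3(BJ)/def2-TZVP//B3LYP-D3(BJ)/def2-SVP in the gas phase that comes to 1.7 kcal/mol. Then there is a barrier in electronic energy above the separated molecules at ωB97M-V/def2-TZVP//B3LYP-D3(BJ)/def2-SVP in the gas phase that comes to 4.7 kcal/mol. The remaining entry is a barrier in electronic energy above the separated molecules at ωB97X-D/def2-SVP//B3LYP-D3(BJ)/def2-SVP in the gas phase that comes to 3.7 kcal/mol.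

And what of the energy between the two sides? The geometry's own level yields a reaction energy of -27.5 kcal/mol in electronic energy between the separate, relaxed molecules of the two sides at B3LYP-D3(BJ)/def2-SVP in the gas phase. Its first companion has a reaction energy of -33.8 kcal/mol in electronic energy between the separate, relaxed molecules of the two sides at M06-2X/6-311+G(d,p)//B3LYP-D3(BJ)/def2-SVP in the gas phase. Write down after it a reaction energy of -33.5 kcal/mol in electronic energy between the separate, relaxed molecules of the two sides at PBE0-D3(BJ)/def2-TZVP//B3LYP-D3(BJ)/def2-SVP in the gas phase. Beside that stands a reaction energy of -34.6 kcal/mol in electronic energy between the separate, relaxed molecules of the two sides at ωB97M-V/def2-TZVP//B3LYP-D3(BJ)/def2-SVP in the gas phase. The list closes with a reaction energy of -35.5 kcal/mol in electronic energy between the separate, relaxed molecules of the two sides at ωB97X-D/def2-SVP//B3LYP-D3(BJ)/def2-SVP in the gas phase.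

Which way does each barrier differ from the starting value, and by how much? Take the levels in the same order. To begin, going from B3LYP-D3(BJ)/def2-SVP to M06-2X/6-311+G(d,p)//B3LYP-D3(BJ)/def2-SVP, in electronic energy in the gas phase, raises the barrier, counted from the separated molecules, by 2.0 kcal/mol. Then, going from B3LYP-D3(BJ)/def2-SVP to PBE0-D3(BJ)/def2-TZVP//B3LYP-D3(BJ)/def2-SVP, in electronic energy in the gas phase, moves the barrier, counted from the separated molecules, by 0.7 kcal/mol, which counts as about the same. Third in the row, going from B3LYP-D3(BJ)/def2-SVP to ωB97M-V/def2-TZVP//B3LYP-D3(BJ)/def2-SVP, in electronic energy in the gas phase, raises the barrier, counted from the separated molecules, by 3.7 kcal/mol. Finally, going from B3LYP-D3(BJ)/def2-SVP to ωB97X-D/def2-SVP//B3LYP-D3(BJ)/def2-SVP, in electronic energy in the gas phase, raises the barrier, counted from the separated molecules, by 2.7 kcal/mol.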